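Reacting atoms and what sits on them, as drawn: `CC[C:2]#[N+:1][CH2-:6].NC(=O)[CH:5]=[CH2:8]>>CC[C:2]1=[N:1][CH2:6][CH2:8][C@@H:5]1C(N)=O`. The step drawn here, read from left to right, is a 1,3-dipolar cycloaddition of a nitrile ylide to an alkene.

Start with the ylide. C2 carries an ethyl group and a triple bond to N1, and N1 carries the formal positive charge. N1 is also bonded to C6, a methylene end with the formal negative charge. The three reacting atoms of this molecule stand in a row: C2, N1, C6. The ethyl group on C2 is its one carbon substituent, and C6 bears hydrogens alone.

The other molecule is acrylamide. Its carbon-carbon double bond runs between C5 and C8. C5 carries one hydrogen and the primary amide group, attached through the carbonyl carbon. C8 is a methylene end with two hydrogens.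

Now pair up the ends. C2 meets C5, the carbon with the amide group, and C6 meets C8, the unsubstituted methylene end. C2-C5 forms and C6-C8 forms, which makes two new carbon-carbon bonds, and C5-C8 drops to a single bond. The ethyl group and the amide group keep all their own bonds.

The product is a neutral five-membered ring of one nitrogen and four carbons. In that ring, C2 bears the ethyl group and a double bond to N1, C5 is a stereocentre bearing one hydrogen and the amide group, and C6 and C8 are adjacent methylene groups.

Electronic energies in the gas phase, barriers from the complex of the two partners; both levels on geometries from B3LYP-D3(BJ)/def2-SVP. The two molecules first bind to a complex that lies 3.7 kcal/mol below them at M06-2X/def2-TZVP; from the separated molecules the saddle point stands at 0.1 kcal/mol: the barriers here count from the complex, where the climb starts. At M06-2X/def2-TZVP this step's barrier is 3.8 kcal/mol, at ωB97M-V/def2-TZVP 4.0 kcal/mol: a move by +0.2 kcal/mol. Eight of ten of the 193 steps of its class computed alike show a move between -0.3 kcal/mol and +0.5 kcal/mol, with a median of 0.0 kcal/mol: this step lies inside that span. A small median move, 0.0 kcal/mol: what counts on a next step of this class computed alike is the allowance, 0.5 kcal/mol around the barrier at M06-2X/def2-TZVP with the median added: it held in eight of ten or more of these steps. On this step itself 3.8 kcal/mol with the median added gives 3.8 kcal/mol, 0.2 kcal/mol from the 4.0 kcal/mol at ωB97M-V/def2-TZVP: within that allowance; without the median added the miss is 0.2 kcal/mol; this step is one of the 193 steps counted.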